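We start at the reactant end of the path and put the whole step on the board: `CO[C:1](=[O:2])[CH-:6][N+:8]#[C:5]c1cc(F)cc(F)c1>>CO[c:1]1[o:2][c:5](-c2cc(F)cc(F)c2)[n:8][cH:6]1`. The step drawn here, read from left to right, is a ring closure of a C-acyl nitrile ylide to an oxazole.

Let us read the left side atom by atom. The methoxy group and O2 are both bonded to C1, O2 through a double bond, and C1 is joined to C6 through a single bond. C6 bears one hydrogen and the formal negative charge. N8 is the neighbour of C6 and bears the formal positive charge, and a triple bond joins N8 to C5. C5 carries the difluorophenyl ring. All of this is an open chain.

Now the right side. The molecule there has a five-membered ring, and the methoxy group and the difluorophenyl ring are both still attached to it. One bond is new in the drawing: C5-O2 forms, and that closes the ring. Every other link between these atoms is there on both sides, and what changes among them is the order. Draw the ring with alternating double bonds, and C1-O2 drops to a single bond and C6-C1 rises to a double bond. C5-N8 is a triple bond on the left and a double bond in that drawing.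

We take the open questions one by one, as the path reaches them. We need the terms on the board: here the level is B3LYP-D3(BJ)/def2-SVP in the gas phase, energies are told in electronic energy and a barrier is measured from the minimum at the reactant end of the path, save where something else is named. Next, bond orders are Wiberg bond orders in the IAO basis and charges are IAO charges.

The atoms to watch are C5 and O2: the point at 1% of the stretch of the path in which the bonds change has an electronic energy at B3LYP-D3(BJ)/def2-SVP in the gas phase of 4.7 kcal/mol above the minimum at the reactant end of the path, with 2.58 Å for C5-O2 (bond order 0.09).

Where does the transition state lie? The transition state comes at 35% of the stretch of the path in which the bonds change. How high is the climb to that point? The climb comes out as a 6.2 kcal/mol barrier above the minimum at the reactant end of the path, in electronic energy at B3LYP-D3(BJ)/def2-SVP in the gas phase. Beside it stands a 5.8 kcal/mol barrier above the minimum at the reactant end of the path, in electronic energy at ωB97M-V/def2-TZVP//B3LYP-D3(BJ)/def2-SVP in the gas phase.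

How far has the forming bond come at the transition state? At the transition state the forming bond stands at 18% of its change in bond order; under 40% counts as early and over 60% as late, so it is early; the per cent of the stretch measures something else, the place on the way. The path runs in one stage.

Where along the stretch does C5-O2 reach the middle of its change? C5-O2 is half changed at 65% of the stretch of the path in which the bonds change.

We return to C5-O2 once more: the point at 73% of the stretch of the path in which the bonds change has an electronic energy at B3LYP-D3(BJ)/def2-SVP in the gas phase of 1.0 kcal/mol below the minimum at the reactant end of the path, with 1.80 Å for C5-O2 (bond order 0.64).

The path goes on beyond the point at 73% of that stretch: the energy there is still 23.2 kcal/mol above the minimum at the product end of the path. The calculation gives a reaction energy that comes to -24.2 kcal/mol between the minima at the two ends of the path, in electronic energy at B3LYP-D3(BJ)/def2-SVP in the gas phase.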